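`C[CH:1]=[N+:6]=[N-:4].C[C:8](C1CCCC1)=[CH2:9]`

Five atoms, C1, N6, N4, C9 and C8, form the ring in which the bonds change. The reaction as drawn is `C[CH:1]=[N+:6]=[N-:4].C[C:8](C1CCCC1)=[CH2:9]>>C[C@@H:1]1[N:6]=[N:4][CH2:9][C@@:8]1(C)C1CCCC1`. As drawn, from left to right, this step is a 1,3-dipolar cycloaddition of a diazo compound to an alkene.

The diazo compound has a chain of three atoms, C1, N6 and N4. C1 carries a methyl group and a hydrogen, and N6 stands between C1 and the terminal N4. As drawn, N6 bears a positive formal charge and N4 a negative one. The alkene has its double bond between C8 and C9. C8 carries a methyl group and a cyclopentyl ring, and C9 is the methylene end.

Setting the two sides of the drawing against each other shows which bonds must change. Two bonds form: C1-C8 and N4-C9. C8-C9 drops to a single bond. C1-N6 drops to a single bond. The product holds a five-membered ring of C1, N6, N4, C9 and C8, with a double bond between N6 and N4. C8 there is a quaternary carbon, bound to C1, C9, the methyl group and the cyclopentyl ring.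

The drawing leaves open the energy along the path and the place of the transition state. Unless something else is named, an energy here is an electronic energy at B3LYP-D3(BJ)/def2-SVP in the gas phase and a barrier is counted from the complex of the two partners. By bond order is meant the Wiberg bond order in the IAO basis, by charge the IAO charge. The path has a single stage.

The atoms to watch are the pairs C1 with C8 and N4 with C9. How long are C1-C8 and N4-C9 on the climb? The point at 26% of the stretch of the path in which the bonds change has an electronic energy at B3LYP-D3(BJ)/def2-SVP in the gas phase of 16.0 kcal/mol above the complex of the two partners, with 2.46 Å for C1-C8 (bond order 0.17), 2.39 Å for N4-C9 (0.17).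

Where does the transition state lie? The transition state lies at 40% of the stretch of the path in which the bonds change.

How far have the two forming bonds come at the transition state? Early or late is judged here by the bond orders: on average the two forming bonds have come 34% of their way at the transition state (early under 40%, late over 60%), which makes it early; the place on the way, in per cent of the stretch, is a second measure.

How high does the transition state stand? The calculation gives an 18.3 kcal/mol barrier at B3LYP-D3(BJ)/def2-SVP in the gas phase, in electronic energy, above the complex of the two partners. Beside it stands a 20.7 kcal/mol barrier at ωB97M-V/def2-TZVP//B3LYP-D3(BJ)/def2-SVP in the gas phase, in electronic energy, above the complex of the two partners.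

Beyond the saddle point the ring atoms C1, C8, N4 and C9 come back into view. Which lengths and bond orders do C1-C8 and N4-C9 show on the far side of the transition state? The point at 96% of the stretch of the path in which the bonds change has an electronic energy at B3LYP-D3(BJ)/def2-SVP in the gas phase of 17.3 kcal/mol below the complex of the two partners, with 1.69 Å for C1-C8 (bond order 0.90), 1.65 Å for N4-C9 (0.91). The point at 96% of that stretch is not the path's end: its energy stands 10.3 kcal/mol above the minimum at the product end of the path. The whole step comes with a reaction energy of -27.6 kcal/mol at B3LYP-D3(BJ)/def2-SVP in the gas phase, in electronic energy, between the minima at the two ends of the path. With the geometries unchanged, a better level, ωB97M-V/def2-TZVP, gives this step a reaction energy of -35.2 kcal/mol.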